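A: In `o1c2c(c3c1c(c1c(ccc([c:7]1)OC[CH:9]=[CH2:6])o3)=O)cc(cc2)O>>[C@H:9]1([CH2:6])[c:7]2c3c(=O)c4c(oc3ccc2OC1)c1c(ccc(c1)O)o4` the bond C9-C7 forms, and C6-C9 drops to a single bond. No bond is drawn as broken.

B: What sits on those atoms?

A: C7 is a ring carbon with an open valence and no hydrogen. One of its neighbours bears the oxygen of the allyl group, and the other is a ring-fusion carbon joined to the carbonyl carbon. C9 is the inner alkene carbon, with one hydrogen and a methylene group bound to that oxygen. C6 is the terminal alkene carbon.

B: What kind of step is this?

A: The reaction is a five-membered ring closure by an aryl radical on an allyl group.

B: Which atoms make up the new ring?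

A: C7, C9, the methylene carbon, the oxygen and the ring carbon bearing that oxygen. C6 stands outside this ring and carries the radical centre in the product.

B: How close are C9 and C7 at the saddle point?

A: The calculation gives C9-C7 measuring 2.36 Å at the saddle point, set beside a C9-C7 length of 1.52 Å at the path's end.

B: And what lengths does the alkene bond have in the three structures?

A: The optimised structures give C6-C9 measuring 1.32 Å at the reactant end of the path, C6-C9 at 1.34 Å in the transition state and C6-C9 at 1.49 Å at the product end of the path.

B: How high does the barrier lie?

A: For the energies, gas-phase free energy (1 atm, 298 K, low modes after Grimme) is meant, counted from the starting minimum. Both energies and geometries rest on a neural network potential, OrbMol v2. This ring closure has a barrier that comes to 2.2 kcal/mol. The barrier comes from a single initial conformer.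

B: And the balance of the whole step?

A: The computation finds a reaction energy of -34.2 kcal/mol between the two end minima. The potential mimics ωB97M-V/def2-TZVPD.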